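I start with the reactant, `[H]/N=C(\C)[C:4](=O)[C:7](=[O:5])[NH:8]O`. I read it from left to right. An imine carbon carries a methyl group. Next to it sits the ketone carbon C4. C4 is bonded to C7, the carbonyl carbon of an amide group. C7 carries the oxygen O5 and the nitrogen N8. N8 bears a hydrogen and a hydroxyl group.

Now the products, `[C-:7]#[O+:5]` and `[H]/N=C(\C)[C:4](=O)[NH:8]O`. C7 and O5 leave as carbon monoxide. So C7 has to let go of both neighbours. C7-C4 breaks. N8-C7 breaks. The chain then heals where C7 stood: N8-C4 forms. I commit to that: one carbon is cut out, and the nitrogen moves over to the ketone carbon.

What does the saddle point look like? C4, C7 and N8 form a three-membered ring there. C7-O5 lies outside that ring.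

The whole step, with labels, is `[H]/N=C(\C)[C:4](=O)[C:7](=[O:5])[NH:8]O>>[O+:5]#[C-:7].[H]/N=C(\C)[C:4](=O)[NH:8]O`.

Now I need energies, and a convention comes before them: barriers are counted from the minimum at the reactant end of the path; unless something else is named they are given in electronic energy, in the gas phase, at B3LYP-D3(BJ)/def2-SVP. The saddle point and the minima on both sides were optimised at that level. Every other level is a single point on those structures.

How high is the barrier for pushing out C7? How does the number differ from level to level? And on which side of zero does the reaction energy stand?

I take the geometry's own level as my reference. The calculation finds a barrier in electronic energy above the minimum at the reactant end of the path at B3LYP-D3(BJ)/def2-SVP in the gas phase that comes to 60.7 kcal/mol. Beside it stands a reaction energy of 3.0 kcal/mol in electronic energy between the minima at the two ends of the path at B3LYP-D3(BJ)/def2-SVP in the gas phase.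

Next level. Here I get a barrier in electronic energy above the minimum at the reactant end of the path at B3LYP/def2-SVP//B3LYP-D3(BJ)/def2-SVP in the gas phase that comes to 61.3 kcal/mol. As for the shift, set against B3LYP-D3(BJ)/def2-SVP, B3LYP/def2-SVP//B3LYP-D3(BJ)/def2-SVP moves the barrier, counted from the minimum at the reactant end of the path, by 0.6 kcal/mol, which counts as about the same, both in electronic energy in the gas phase. The two ends of the path are separated by a reaction energy of 2.9 kcal/mol in electronic energy between the minima at the two ends of the path at B3LYP/def2-SVP//B3LYP-D3(BJ)/def2-SVP in the gas phase.

Next level. The single points yield a barrier in electronic energy above the minimum at the reactant end of the path at M06-2X/def2-TZVP//B3LYP-D3(BJ)/def2-SVP in the gas phase that comes to 59.9 kcal/mol. Set against B3LYP-D3(BJ)/def2-SVP, M06-2X/def2-TZVP//B3LYP-D3(BJ)/def2-SVP moves the barrier, counted from the minimum at the reactant end of the path, by 0.8 kcal/mol, which counts as about the same, both in electronic energy in the gas phase. With it comes a reaction energy of -0.7 kcal/mol in electronic energy between the minima at the two ends of the path at M06-2X/def2-TZVP//B3LYP-D3(BJ)/def2-SVP in the gas phase.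

One level remains. The computed result is a barrier in electronic energy above the minimum at the reactant end of the path at ωB97M-V/def2-TZVP//B3LYP-D3(BJ)/def2-SVP in the gas phase that comes to 59.6 kcal/mol. For the ends of the path I note a reaction energy of -1.2 kcal/mol in electronic energy between the minima at the two ends of the path at ωB97M-V/def2-TZVP//B3LYP-D3(BJ)/def2-SVP in the gas phase. Set against B3LYP-D3(BJ)/def2-SVP, ωB97M-V/def2-TZVP//B3LYP-D3(BJ)/def2-SVP lowers the barrier, counted from the minimum at the reactant end of the path, by 1.1 kcal/mol, both in electronic energy in the gas phase.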